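`Cl[C:1]1=[C:7](c2ccccn2)[CH2:9][C:4](=[O:8])[CH2:5]1`

What has to be made and what has to be broken here? Take C5-C4, C9-C4, C5-C1, C7-C9, C4-O8 and C1-C7, and read each of them across `Cl[C:1]1=[C:7](c2ccccn2)[CH2:9][C:4](=[O:8])[CH2:5]1>>[O+:8]#[C-:4].Cl[C:1](=[CH2:5])[C:7](c1ccccn1)=[CH2:9]`. The step drawn here, read from left to right, is a cheletropic loss of carbon monoxide from a cyclic ketone to a diene.

Start on the left, with `Cl[C:1]1=[C:7](c2ccccn2)[CH2:9][C:4](=[O:8])[CH2:5]1`. Count the ring and you get five atoms: C1, C7, C9, C4 and C5. C4 is the carbonyl carbon, with O8 doubly bonded to it. Its two ring neighbours, C5 and C9, are methylene carbons. C1 and C7 share the double bond of the ring. What sits on those two atoms? C1 bears a chlorine atom. C7 bears a pyridyl group, attached through the ring carbon next to the pyridine nitrogen.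

Now go through the bonds. C5-C4 breaks. C9-C4 breaks. Does any new bond form between atoms that were apart? No: each of the other four pairs is bonded already in the ketone, and each of them changes its order. C5-C1 rises to a double bond. C7-C9 rises to a double bond. C1-C7 drops to a single bond. C4-O8 rises to a triple bond.

What do you have on the right? Two molecules. C4 and O8 leave as `[C-]#[O+]`, carbon monoxide. The four carbons C5, C1, C7 and C9 make up the chain of the diene `[CH2:5]=[C:1](Cl)[C:7](=[CH2:9])c1ccccn1`. C5 and C9 are now its methylene ends, and C1 and C7 are its inner carbons. C1 still bears the chlorine atom, and C7 still bears the pyridyl group. The atoms of the pyridine ring carry no labels, and none of its bonds changes.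

Look once more at the two bonds that break. Both start at C4, and both end at a methylene carbon. Are they alike as drawn? Go one atom further along each and you see the difference. Next to C5 stands C1, with its chlorine atom; next to C9 stands C7, with its pyridyl group. The ring opens at C4 on both sides, carbon monoxide departs, and an open diene with these two groups on its inner carbons remains.

How far a bond has come means the share that it has made of its change in Wiberg bond order between the path's two ends; energies are electronic, at B3LYP-D3(BJ)/def2-SVP, in the gas phase, counted from the minimum at the reactant end of the path. This step's barrier is 57.0 kcal/mol and its reaction energy +31.5 kcal/mol. The saddle point in numbers: C5-C4 2.22 Å (bond order 0.35) and C9-C4 2.06 Å (bond order 0.44). At the saddle point the two breaking bonds have come 60% of their way on the mean; its class, 333 steps computed alike, has a median of 58%, with eight of ten from 56% to 60%: this step lies at the upper edge of that span, within a point of its end. Cut in two at their median reaction energy, +28.4 kcal/mol, these steps stand so: the less uphill half has its saddle points at a median of 57%, the other half at 58%: within a point of each other: in this class the two halves do not part; this step is of the more uphill half. Three classes computed alike, in the order of their median reaction energies, each with that median and with the median of how far the bonds have come at its saddle points: 166 steps of the kind a 1,3-dipolar cycloaddition of a nitrile ylide to an alkene: -61.9 kcal/mol, 23%; 43 steps of the kind a 4 pi electrocyclic ring closure of a pentadienyl cation: -19.5 kcal/mol, 29%; this step's own class, 333 steps: +28.4 kcal/mol, 58%. In this step's class the bonds have come within 2 points of the class's median in eight of ten or more of the steps: so much to allow for on a next step of the class. On the same geometries the more reliable ωB97M-V/def2-TZVP gives this step a reaction energy of +25.6 kcal/mol. At ωB97M-V/def2-TZVP the median reaction energy for this step's class would be about +24 kcal/mol in place of +28.4 kcal/mol. At ωB97M-V/def2-TZVP the median reaction energy for the 1,3-dipolar cycloaddition of a nitrile ylide to an alkene would be about -70 kcal/mol in place of -61.9 kcal/mol.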